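`[CH:7]#[N+:8][NH-:1].C/[CH:3]=[CH:2]\CO`

Two bonds have to be made here: C7-C3 forms and N1-C2 forms. Nothing has to be cut loose. The partners are `[CH:7]#[N+:8][NH-:1]`, a chain of three heavy atoms running C7, N8, N1, and the alkene `C/[CH:3]=[CH:2]\CO`, which carries a methyl group on C3 and a hydroxymethyl group on C2. The carbon end of the chain goes to C3, the nitrogen end goes to C2, and the product is `C[C@H:3]1[CH:7]=[N:8][NH:1][C@H:2]1CO`, a ring of five atoms as drawn. Inside the chain, C7-N8 drops to a double bond as drawn. In the alkene, C3-C2 drops to a single bond. The methyl and hydroxymethyl groups stand on neighbouring ring carbons in the product.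

At the saddle point the reacting atoms C7, N8, N1, C2 and C3 form a ring of five atoms. The saddle point and the minima on both sides were optimised at B3LYP-D3(BJ)/def2-SVP, and every other level named below is an energy evaluation on those same structures.

What a synthetic chemist wants from such a result is a barrier height. What I need to ask is this: how much of the number belongs to the molecule, and how much to the level chosen? How many kilocalories lie between one level and the next for this one saddle point? To fix the terms, the level is B3LYP-D3(BJ)/def2-SVP in the gas phase and the energies are given in electronic energy, unless something else is named; a barrier is counted from the separated molecules.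

I take the shifts ahead of the heights, going through one family of levels after another. Leaving the basis set alone, set against B3LYP-D3(BJ)/def2-SVP, B3LYP/def2-SVP//B3LYP-D3(BJ)/def2-SVP raises the barrier, counted from the separated molecules, by 6.1 kcal/mol, both in electronic energy in the gas phase. With the other basis set, set against B3LYP-D3(BJ)/def2-SVP, B3LYP/6-31G(d)//B3LYP-D3(BJ)/def2-SVP raises the barrier, counted from the separated molecules, by 4.6 kcal/mol, both in electronic energy in the gas phase (this shift includes the effect of dropping the dispersion correction). Next in line, set against B3LYP-D3(BJ)/def2-SVP, PBE0-D3(BJ)/def2-TZVP//B3LYP-D3(BJ)/def2-SVP raises the barrier, counted from the separated molecules, by 1.1 kcal/mol, both in electronic energy in the gas phase. Then come two levels of one family, and set against B3LYP-D3(BJ)/def2-SVP, ωB97X-D/def2-SVP//B3LYP-D3(BJ)/def2-SVP raises the barrier, counted from the separated molecules, by 3.0 kcal/mol, both in electronic energy in the gas phase. For its partner, set against B3LYP-D3(BJ)/def2-SVP, ωB97X-D/def2-TZVP//B3LYP-D3(BJ)/def2-SVP raises the barrier, counted from the separated molecules, by 5.4 kcal/mol, both in electronic energy in the gas phase.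

Now the heights themselves, in the same order. The geometry's own level yields a barrier of 1.0 kcal/mol in electronic energy above the separated molecules at B3LYP-D3(BJ)/def2-SVP in the gas phase. The next entry is a barrier of 7.2 kcal/mol in electronic energy above the separated molecules at B3LYP/def2-SVP//B3LYP-D3(BJ)/def2-SVP in the gas phase. Beside it stands a barrier of 5.7 kcal/mol in electronic energy above the separated molecules at B3LYP/6-31G(d)//B3LYP-D3(BJ)/def2-SVP in the gas phase. The calculation then finds a barrier of 2.2 kcal/mol in electronic energy above the separated molecules at PBE0-D3(BJ)/def2-TZVP//B3LYP-D3(BJ)/def2-SVP in the gas phase. The last family contributes a barrier of 4.0 kcal/mol in electronic energy above the separated molecules at ωB97X-D/def2-SVP//B3LYP-D3(BJ)/def2-SVP in the gas phase, and also a barrier of 6.5 kcal/mol in electronic energy above the separated molecules at ωB97X-D/def2-TZVP//B3LYP-D3(BJ)/def2-SVP in the gas phase.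

What does ring closure return in energy? At the geometry's own level the computed value is a -65.9 kcal/mol reaction energy in electronic energy between the separate, relaxed molecules of the two sides at B3LYP-D3(BJ)/def2-SVP in the gas phase. Two further entries are a -59.7 kcal/mol reaction energy in electronic energy between the separate, relaxed molecules of the two sides at B3LYP/def2-SVP//B3LYP-D3(BJ)/def2-SVP in the gas phase and a -61.6 kcal/mol reaction energy in electronic energy between the separate, relaxed molecules of the two sides at B3LYP/6-31G(d)//B3LYP-D3(BJ)/def2-SVP in the gas phase. Then there is a -70.1 kcal/mol reaction energy in electronic energy between the separate, relaxed molecules of the two sides at PBE0-D3(BJ)/def2-TZVP//B3LYP-D3(BJ)/def2-SVP in the gas phase. The remaining two levels come out with a -74.6 kcal/mol reaction energy in electronic energy between the separate, relaxed molecules of the two sides at ωB97X-D/def2-SVP//B3LYP-D3(BJ)/def2-SVP in the gas phase and a -68.4 kcal/mol reaction energy in electronic energy between the separate, relaxed molecules of the two sides at ωB97X-D/def2-TZVP//B3LYP-D3(BJ)/def2-SVP in the gas phase.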